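Two dienes, `[CH2:2]=[CH:6][C:9](=[CH2:7])C` and `[CH2:2]=[CH:6][C:9](=[CH2:7])OC`, each take up the same alkene, `N#C/[CH:4]=[CH:8]/Cl`, through an endo transition state in which the reacting atoms form a ring of six. C2-C8 and C7-C4 form, C6-C9 rises to a double bond, and C2-C6, C9-C7 and C8-C4 each drop to a single bond. The cyano group sits on C4 and the chlorine on C8, two alkene carbons that each gain a bond. The one change stands on C9: a methyl group in one member, a methoxy group in the other. C9 gains no new bond to the alkene. It is joined directly to C7, which does gain one, and to C6.

From the structures one would expect the cyano group to make the alkene a good acceptor. A methoxy group should then help strongly by donating an oxygen lone pair into the diene, while a methyl group should help only weakly. The forecaster reasoned that the methyl diene would get a smaller version of the same effect. The forecaster judged the difference to be electronic, and it expected the methoxy member to have the lower barrier by a gap of definite size.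

The level is ωB97M-V/def2-TZVP//B3LYP-D3(BJ)/def2-SVP in the gas phase and the energies are given in electronic energy, unless something else is named; a barrier is counted from the separated molecules. On the direction of the effect, the blind forecast that the methoxy member would have the lower barrier does not hold: the barrier in electronic energy above the separated molecules at ωB97M-V/def2-TZVP//B3LYP-D3(BJ)/def2-SVP in the gas phase for the methoxy member, 21.3 kcal/mol, is higher than that for the methyl member, 20.0 kcal/mol. Its size is a separate matter: the blind forecast of 3.0 kcal/mol for the gap by which the methoxy member would lie below the other, both barriers taken in electronic energy above the separated molecules at ωB97M-V/def2-TZVP//B3LYP-D3(BJ)/def2-SVP in the gas phase, came out 4.3 kcal/mol too large. In the calculation, the barrier in electronic energy above the separated molecules at ωB97M-V/def2-TZVP//B3LYP-D3(BJ)/def2-SVP in the gas phase of the methoxy member lies 1.3 kcal/mol above that of the methyl member.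

The transition states themselves come next. By bond order is meant the Wiberg bond order in the IAO basis, by charge the IAO charge, at B3LYP-D3(BJ)/def2-SVP. C7 is the reacting atom joined to C9, and the inquiry goes to its new bond, C7-C4. C7-C4 at the transition state of the methyl member, 2.32 Å, is longer than that bond at the transition state of the methoxy member, 2.28 Å. The other new bond, C2-C8, closes at the opposite diene end. The two members are about the same in the C2-C8 distance, the charge on C2, the charge on C8 and the charge on C4, all at the transition state. Within the methyl member, C7-C4 at the transition state of the methyl member, 2.32 Å, is longer than C2-C8, 2.20 Å. Within the methoxy member, C2-C8 at the transition state of the methoxy member, 2.18 Å, is shorter than C7-C4, 2.28 Å. As for progress, at the transition state of the methoxy member, C2-C8 and C7-C4 are about equally far along. Along the path, the transition state is early in both members. At the end of the step, the reaction energy in electronic energy between the separate, relaxed molecules of the two sides at ωB97M-V/def2-TZVP//B3LYP-D3(BJ)/def2-SVP in the gas phase for the methyl member, -49.5 kcal/mol, and that for the methoxy member, -49.8 kcal/mol, are about the same.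

A second reading comes from the geometries' own level, where the methyl member has a barrier for the methyl member of 13.3 kcal/mol in electronic energy above the separated molecules at B3LYP-D3(BJ)/def2-SVP in the gas phase. The methoxy member there has a barrier for the methoxy member of 14.3 kcal/mol in electronic energy above the separated molecules at B3LYP-D3(BJ)/def2-SVP in the gas phase.

Back at the reacting atoms, the charge on C7 at the transition state of the methyl member, -0.25 e, is more positive than that at the transition state of the methoxy member, -0.32 e. Does the charge on C7 at the transition state go with the barrier here?

In this pair the lower barrier in electronic energy above the separated molecules at ωB97M-V/def2-TZVP//B3LYP-D3(BJ)/def2-SVP in the gas phase goes with the less negative charge on C7 at the transition state.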